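`CC(C)/[CH:6]=[S+:1]/[O-:4].C/[CH:5]=[CH:8]/C>>CC(C)[C@@H:6]1[S:1][O:4][C@H:8](C)[C@H:5]1C`

`CC(C)/[CH:6]=[S+:1]/[O-:4].C/[CH:8]=[CH:5]/C=O>>CC(C)[C@@H:6]1[S:1][O:4][C@H:8](C)[C@H:5]1C=O`

Read from left to right, both reactions drawn here are of one class: each is a 1,3-dipolar cycloaddition of a sulfine (a thiocarbonyl oxide) to an alkene.

The methyl member and the formyl member start from the same sulfine. It is a small molecule with an isopropyl group on C6. C6 is double-bonded to S1, and S1 is bonded to O4. As drawn, S1 carries a positive charge and O4 a negative one. Each alkene partner has its double bond between C5 and C8, and C8 carries a methyl group in both members. In both reactions, the carbon end of the sulfine bonds to one alkene carbon and the oxygen end to the other. Two bonds form, C6-C5 and O4-C8, and none breaks as drawn. C6-S1 drops to a single bond, and C5-C8 drops to a single bond. The one group that is changed sits on C5: a methyl group in the methyl member, making that alkene a plain one with a methyl group at each end, and a formyl group in the formyl member, making that alkene an aldehyde. C5 is therefore an atom that gains a bond. Each product is a neutral, saturated five-membered ring running C6, S1, O4, C8, C5, with sulfur and oxygen as neighbours. The formyl group comes through intact in its product.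

Electronic energy and the gas phase hold for every barrier here; for either member a barrier is the height above the separated molecules; which barrier is the lower is said only for gaps over 1.0 kcal/mol; the geometries come from B3LYP-D3(BJ)/def2-SVP for both levels. For the methyl member the barrier at B3LYP/def2-SVP is 19.2 kcal/mol, for the formyl member it is 14.5 kcal/mol; between the two lies a gap of 4.7 kcal/mol, the formyl member being the lower. At B3LYP-D3(BJ)/def2-SVP, the methyl member has a barrier of 8.7 kcal/mol and the formyl member one of 4.1 kcal/mol: the two lie 4.6 kcal/mol apart, and the formyl member has the lower barrier. From B3LYP/def2-SVP to B3LYP-D3(BJ)/def2-SVP the methyl member's barrier moves by -10.5 kcal/mol and the formyl member's by -10.4 kcal/mol; with its sign, as the formyl member's barrier less the methyl member's, the gap reads -4.7 kcal/mol and then -4.6 kcal/mol: a move of 0.1 kcal/mol. For the 436 pairs counted in this class, which 356 reactions make up, the sizes of the moves have these medians: 10.2 kcal/mol for a barrier, 0.6 kcal/mol for a gap; for eight of ten gaps the move is 1.1 kcal/mol or less; counted over the 280 pairs whose gap is called at B3LYP/def2-SVP: the same order at B3LYP-D3(BJ)/def2-SVP in 250, the other order in none, too close to call in 30; this pair is among those counted. For a further pair of this class, carry the gap over from B3LYP/def2-SVP to B3LYP-D3(BJ)/def2-SVP unchanged and allow 1.1 kcal/mol, which covers eight cases of ten; the barriers themselves move at least twice as far: 10.2 kcal/mol in the median against 0.6 kcal/mol; how true either level is lies outside these numbers. Worked on this pair: a move of 0.1 kcal/mol, within the 1.1 kcal/mol that eight of ten keep; and the order stands: the lower barrier is the formyl member's at B3LYP/def2-SVP and at B3LYP-D3(BJ)/def2-SVP.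

How often such an estimate holds was counted on some computed cases of the class; for further cases it may hold less often.

The def2-SVP basis is too small for the bonds of oxidised sulfur. With the geometries unchanged, a better level, ωB97M-V/def2-TZVP, gives barriers of 19.2 kcal/mol for the methyl member and 15.7 kcal/mol for the formyl member.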